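How high is the barrier of `COC/[CH:3]=[S+:5]/[O-:4].C[C:7]#[C:2]c1ccoc1>>COC[C@H:3]1[S:5][O:4][C:2](c2ccoc2)=[C:7]1C`, and what does that barrier come to at other levels of theory?

Let us start with the bonds, reading them off the drawing. C3-C7 and O4-C2 are the two new bonds. C3-S5, a double bond on the left, drops to a single bond. C7-C2, a triple bond on the left, is a double bond in the product. S5-O4 is drawn as a single bond on both sides, and the formal charges on S5 and O4 are gone in the product. C3 carries the methoxymethyl group, C7 the methyl group and C2 the furan ring.

As drawn, from left to right, this step is a 1,3-dipolar cycloaddition of a sulfine (a thiocarbonyl oxide) to an alkyne.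

Two questions are open from here. How high does the saddle point stand above the separated molecules? And what do the other levels give for that same saddle point?

The saddle point and the minima on both sides were optimised at B3LYP-D3(BJ)/def2-SVP, and every other level is a single point on those geometries. At the saddle point the reacting atoms C3, C7, C2, O4 and S5 form a ring of five atoms.

For the energies, the level is B3LYP-D3(BJ)/def2-SVP in the gas phase and the energies are given in electronic energy, unless something else is named; a barrier is counted from the separated molecules. The calculation gives a barrier of 12.0 kcal/mol in electronic energy above the separated molecules at B3LYP-D3(BJ)/def2-SVP in the gas phase. The step as a whole has a reaction energy of -62.7 kcal/mol in electronic energy between the separate, relaxed molecules of the two sides at B3LYP-D3(BJ)/def2-SVP in the gas phase.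

The next level shares its basis set with the geometry's own level and has another functional. Here the saddle point stands at a barrier of 18.0 kcal/mol in electronic energy above the separated molecules at ωB97X-D/def2-SVP//B3LYP-D3(BJ)/def2-SVP in the gas phase. Set against B3LYP-D3(BJ)/def2-SVP, ωB97X-D/def2-SVP//B3LYP-D3(BJ)/def2-SVP raises the barrier, counted from the separated molecules, by 6.0 kcal/mol, both in electronic energy in the gas phase. The step as a whole comes to a reaction energy of -67.1 kcal/mol in electronic energy between the separate, relaxed molecules of the two sides at ωB97X-D/def2-SVP//B3LYP-D3(BJ)/def2-SVP in the gas phase.

The last level has the same functional as the one before it and another basis set. The saddle point now stands at a barrier of 19.8 kcal/mol in electronic energy above the separated molecules at ωB97X-D/6-311+G(d,p)//B3LYP-D3(BJ)/def2-SVP in the gas phase. Set against B3LYP-D3(BJ)/def2-SVP, ωB97X-D/6-311+G(d,p)//B3LYP-D3(BJ)/def2-SVP raises the barrier, counted from the separated molecules, by 7.8 kcal/mol, both in electronic energy in the gas phase. The step as a whole comes to a reaction energy of -58.7 kcal/mol in electronic energy between the separate, relaxed molecules of the two sides at ωB97X-D/6-311+G(d,p)//B3LYP-D3(BJ)/def2-SVP in the gas phase. Outside that comparison, ωB97M-V/def2-TZVP, which benchmarks usually find more accurate, gives this step a barrier of 23.3 kcal/mol and a reaction energy of -50.5 kcal/mol on the same geometries.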